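`COC(=O)C[N+:1]([B-:9](F)(F)[CH2:4][CH:5]=[CH2:2])=[CH2:7]`

The ring to keep in view has six atoms, running N1, B9, C4, C5, C2, C7 and closing where C2 meets C7. Drawn out for the (methoxycarbonyl)methyl member, the step is `COC(=O)C[N+:1]([B-:9](F)(F)[CH2:4][CH:5]=[CH2:2])=[CH2:7]>>COC(=O)C[N:1]([B:9](F)F)[CH2:7][CH2:2][CH:5]=[CH2:4]`. C2-C7 forms and C4-B9 breaks. Along the way C2-C5 drops to a single bond, C5-C4 rises to a double bond and N1-C7 drops to a single bond. Read as a movement of atoms, the three-carbon chain C4, C5, C2 starts out on B9 and ends up on C7, held by its other end, giving `[CH2:4]=[CH:5][CH2:2][CH2:7][N:1](CC(=O)OC)[B:9](F)F`. B9 keeps its two fluorines and stays on N1.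

One change separates the two reactions: the (methoxycarbonyl)methyl on N1 gives way to cyanomethyl, and the reactant becomes `[CH2:2]=[CH:5][CH2:4][B-:9](F)(F)[N+:1](=[CH2:7])CC#N`. The ester group is gone and a cyano group stands in its place, one carbon away from N1. Nothing else differs. N1 is in neither the bond that forms nor the one that breaks. It is bonded to C7, which gains a bond, and to B9, which loses one. The varied group hangs on the atom between them.

Open questions for these notes: does the swap touch the barrier? Does it show up at C4-B9, at C2-C7, or at both? Where does the step end?

For the energies here, what follows is electronic energy at ωB97M-V/def2-TZVP on geometries from B3LYP-D3(BJ)/def2-SVP in the gas phase, with each barrier counted from the reactant at its lowest located minimum, wherever nothing else is named. Each member's transition state is a boat; the chair paths are not compared here. On the barrier itself, from the (methoxycarbonyl)methyl member to the cyanomethyl member the barrier in electronic energy above the reactant at its lowest located minimum at ωB97M-V/def2-TZVP//B3LYP-D3(BJ)/def2-SVP in the gas phase goes up by 1.5 kcal/mol, from 13.7 kcal/mol to 15.2 kcal/mol.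

Now the two saddle points, and a note for the bonds: bond orders are Wiberg bond orders in the IAO basis, at B3LYP-D3(BJ)/def2-SVP. Where on the path does each saddle point sit? The transition state is early in both members.

B9 stands directly on N1. The next bond to ask about is C4-B9. How long is it at each saddle point? C4-B9 at the transition state of the (methoxycarbonyl)methyl member, 1.88 Å, is longer than that bond at the transition state of the cyanomethyl member, 1.82 Å. And how far has it come in bond order? The share of its change in bond order that C4-B9 has made at the transition state of the cyanomethyl member, 31%, is smaller than that at the transition state of the (methoxycarbonyl)methyl member, 37%.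

C7 stands directly on N1 as well. The other bond to ask about is C2-C7. The optimised structures have 2.13 Å for C2-C7 and 1.88 Å for C4-B9 at the transition state of the (methoxycarbonyl)methyl member, and 2.14 Å for C2-C7 and 1.82 Å for C4-B9 at the transition state of the cyanomethyl member. Side by side, the two members are about the same in the C2-C7 distance and the share of its change in bond order that C2-C7 has made, all at the transition state.

Then the end of the step, with the product in each case carrying its group on N1 and a boron with two fluorines: the reaction energy in electronic energy between the reactant and the product, each at its lowest located minimum at ωB97M-V/def2-TZVP//B3LYP-D3(BJ)/def2-SVP in the gas phase for the (methoxycarbonyl)methyl member, -27.6 kcal/mol, and that for the cyanomethyl member, -27.6 kcal/mol, are about the same.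

Then, for a last look at the two barriers, the barrier in electronic energy above the reactant at its lowest located minimum at B3LYP-D3(BJ)/def2-SVP in the gas phase for the (methoxycarbonyl)methyl member, 10.6 kcal/mol, and that for the cyanomethyl member, 10.3 kcal/mol, are about the same.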